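`C=[C:9]=[C:1](O)/[N:7]=[C:6](/N)O`

Four atoms carry the change: C9, C1, N7 and C6. At the saddle point they make up the ring of reacting atoms, a ring of four.

I read the open chain `C=[C:9]=[C:1](O)/[N:7]=[C:6](/N)O`. C9 is the middle carbon of the allene. It is double-bonded to a terminal methylene group and to C1. C1 bears a hydroxyl group and is singly bonded to N7. N7 is double-bonded to C6. C6 bears an amino group and a hydroxyl group.

Now the product, `C=[C:9]1[C:1](O)=[N:7][C:6]1(N)O`. C6-C9 forms. That is the one new bond, and no bond breaks. C1-C9 drops to a single bond. C1-N7 rises to a double bond. C6-N7 drops to a single bond. The methylene group stays double-bonded to C9, outside the ring. The amino and hydroxyl groups stay on C6.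

The step is clear to me. I commit to it and turn to the energy.

The saddle point and the minima on both sides were optimised at B3LYP-D3(BJ)/def2-SVP. The other levels are single points on those structures.

My questions. How high is the barrier at the level of the optimisation? What does each of the other levels give for it? What is the reaction energy at each level? Which way, and by how much, does each change of level shift the barrier?

One convention before any number: unless something else is named, an energy here is an electronic energy at B3LYP-D3(BJ)/def2-SVP in the gas phase, and a barrier is counted from the minimum at the reactant end of the path.

Barriers come next. For the ring closure the calculation finds that, keeping the structures of the saddle point and of the minima on both sides as B3LYP-D3(BJ)/def2-SVP gave them, the barrier in electronic energy above the minimum at the reactant end of the path in the gas phase is 31.8 kcal/mol at B3LYP-D3(BJ)/def2-SVP, 32.1 kcal/mol at B3LYP/def2-SVP and 30.5 kcal/mol at ωB97M-V/def2-TZVP.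

Now the reaction energies, in the same order of levels. The optimisation's own level has a reaction energy in electronic energy between the minima at the two ends of the path at B3LYP-D3(BJ)/def2-SVP in the gas phase that comes to 8.4 kcal/mol. Next comes a reaction energy in electronic energy between the minima at the two ends of the path at B3LYP/def2-SVP//B3LYP-D3(BJ)/def2-SVP in the gas phase that comes to 8.8 kcal/mol. The third level yields a reaction energy in electronic energy between the minima at the two ends of the path at ωB97M-V/def2-TZVP//B3LYP-D3(BJ)/def2-SVP in the gas phase that comes to 1.6 kcal/mol.

What is left is the shifts of the barrier. For the first change of level, in electronic energy in the gas phase, the change from B3LYP-D3(BJ)/def2-SVP to B3LYP/def2-SVP//B3LYP-D3(BJ)/def2-SVP moves the barrier, counted from the minimum at the reactant end of the path, by 0.3 kcal/mol, which counts as about the same. For the second, in electronic energy in the gas phase, the change from B3LYP-D3(BJ)/def2-SVP to ωB97M-V/def2-TZVP//B3LYP-D3(BJ)/def2-SVP lowers the barrier, counted from the minimum at the reactant end of the path, by 1.3 kcal/mol.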